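In `C=C[NH:3][O:5][CH3:4]>>C=C[N@H+:3]([O-:5])[CH3:4]`, C4-N3 forms. C4-O5 breaks in the same step. The steps classed with this one are steps that start from one molecule, taken from two public data sets and computed anew; they share one pattern of bonds with it: a carbon-nitrogen bond forms and a carbon-oxygen bond breaks. Membership goes by the changing bonds and by which of them share an atom, not by what else the molecule bears; the largest member has 10 non-hydrogen atoms. The reactant is an open chain of five non-hydrogen atoms: a terminal methylene carbon doubly bonded to a second carbon, that carbon bonded to N3, N3 bonded to O5, and O5 bonded to the methyl carbon C4. N3 carries the vinyl group, one hydrogen and O5, and every atom is neutral as drawn. O5 has two neighbours, N3 and C4, and C4-O5 is the one bond that ties C4, with its three hydrogens, to the rest of the molecule. N3 and O5 are directly bonded, so the methyl group shifts between neighbouring atoms within one molecule, from O5 to N3. C4-N3 is the new bond in the product, where N3 bears four different substituents, the vinyl group, hydrogen, O5 and C4, and a formal positive charge. O5, now bonded to N3 alone, bears a formal negative charge, so the product carries no net charge and is an isomer of the reactant. N3 is a stereocentre, drawn with one definite configuration. The geometries come from B3LYP-D3(BJ)/def2-SVP; the barriers, electronic energies in the gas phase, count from the minimum at the reactant end of the path. At M06-2X/def2-TZVP this step's barrier is 77.3 kcal/mol, at ωB97M-V/def2-TZVP 75.1 kcal/mol: a move by -2.2 kcal/mol. The class's own record, 120 steps computed alike: a median move of -2.3 kcal/mol, eight of ten from -3.1 kcal/mol to -0.2 kcal/mol: this step lies inside that span. What carries over to a next step computed alike is the barrier at M06-2X/def2-TZVP plus the class's median, with an allowance of 2.1 kcal/mol, as an estimate of the barrier at ωB97M-V/def2-TZVP: of the steps counted, eight of ten or more bear that out. If nothing is added, this step's barrier at M06-2X/def2-TZVP is 2.2 kcal/mol off the one at ωB97M-V/def2-TZVP; the class's median added gives a sum of 75.0 kcal/mol, 0.1 kcal/mol away: within the allowance. This step is one of the 120 steps counted.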